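The two molecules as drawn are an enol, with two methyl groups on one alkene carbon and a hydroxyl group on the other, and a formamidine, whose central carbon carries an imine nitrogen and an amino group: `C[C:1](C)=[CH:2]O.[H]/N=[CH:6]/[NH2:4]>>[H]/N=[CH:6]/[CH:2](O)[C:1](C)(C)[NH2:4]`. In the product the amidine carbon and its amino group sit on neighbouring carbons of the former alkene: C2-C6 forms, C1-N4 forms, N4-C6 breaks. At the outset, the reactant end of the path is one complex in which the two partners lie side by side.

In the order reactant end of the path, transition state, product end, the bonds that change have these Wiberg orders (IAO basis, at B3LYP-D3(BJ)/def2-SVP): C2-C6 0.00, 0.67, 0.98; C1-N4 0.00, 0.37, 1.00; N4-C6 1.28, 0.91, 0.01; C1-C2 1.78, 1.11, 0.93. C2-C6 joins the hydroxyl-bearing carbon of the enol to the amidine carbon, and N4-C6 is the link from that carbon to the amino nitrogen; in the calculation, of the bonds that form or break, C2-C6, which forms, has come furthest at the transition state, 68% of its change in bond order, and N4-C6, which breaks, least, 29%. C1-N4 ties the amino nitrogen to the carbon that bears the two methyl groups, and it closes the ring of four reacting atoms. In the mode that belongs to the single imaginary frequency of 446i cm-1 at the transition state, C1-N4 has the largest share of the stretching of the three forming and breaking bonds: 71%.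

In e, and once more in the order reactant end of the path, transition state, product end, the labelled atoms bear these IAO charges, at B3LYP-D3(BJ)/def2-SVP: C6 0.16, 0.11, 0.06; N4 -0.46, -0.45, -0.56; C1 -0.05, 0.19, 0.15; C2 0.04, 0.02, 0.09. C1 is the dimethyl-substituted alkene carbon, which has the amino group attached in the product, and among the labelled atoms C1 has become more positive by 0.24 e on the way to the transition state, more than any other. By the transition state about half of the shift in charge on the labelled atoms has taken place. Reactant end of the path, transition state, product end: in that order, the sum of the Wiberg orders of the changing bonds that end at one atom: C1 (C1-N4 and C1-C2): 1.78, 1.48, 1.93, the transition state's the lowest of the three.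

For the passage of enol and amidine through the four-membered ring of C1, C2, C6 and N4, the calculation gives a barrier in electronic energy above the separated molecules at ωB97M-V/def2-TZVP//B3LYP-D3(BJ)/def2-SVP in the gas phase that comes to 50.1 kcal/mol.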